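The reaction is `CC(=O)/[CH:4]=[CH:6]/[CH:3]=[CH2:8].c1coc([CH:7]=[O:2])n1>>CC(=O)[C@H:4]1[CH:6]=[CH:3][CH2:8][O:2][C@H:7]1c1ncco1`. An acetyl group sits on C4, at one end of the chain of C4, C6, C3 and C8. The other end, C8, is a bare methylene, while C6 and C3 each carry one hydrogen. In the second molecule C7 is the aldehyde carbon, doubly bonded to O2, and it bears an oxazole ring through the ring carbon between oxygen and nitrogen. The step drawn here, read from left to right, is a hetero-Diels-Alder reaction of a diene with a heterodienophile. Two bonds form, C4-C7 and C8-O2, and a ring of six atoms closes from C4, C6, C3, C8, O2 and C7. C6-C3 rises to a double bond, while C4-C6, C3-C8 and C7-O2 each drop to a single bond. In the product the acetyl group on C4 and the oxazole ring on C7 stand on neighbouring ring atoms.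

The saddle point and the minima on both sides were optimised at B3LYP-D3(BJ)/def2-SVP. At the saddle point the reacting atoms form a ring of six atoms; the arrangement is endo and s-cis, the non-reacting carbonyl group on C4 having its oxygen on the same side of its bond to C4 as the double bond C4-C6. Every other level named here is a single point on those geometries. By how much does each of them differ from the geometry's own level? How high is the barrier at each? And what reaction energy does each level give?

The setting, unless another is named: electronic energy, B3LYP-D3(BJ)/def2-SVP, the gas phase, with a barrier measured from the separated molecules. Three single-point levels stand beside that setting. For the first of them, going from B3LYP-D3(BJ)/def2-SVP to B3LYP/6-31G(d)//B3LYP-D3(BJ)/def2-SVP, in electronic energy in the gas phase, raises the barrier, counted from the separated molecules, by 10.6 kcal/mol. The second has the basis set of the first and another functional, and here going from B3LYP-D3(BJ)/def2-SVP to M06-2X/6-31G(d)//B3LYP-D3(BJ)/def2-SVP, in electronic energy in the gas phase, raises the barrier, counted from the separated molecules, by 2.2 kcal/mol. The third shares its basis set with the geometry's own level, and for this one going from B3LYP-D3(BJ)/def2-SVP to PBE0-D3(BJ)/def2-SVP//B3LYP-D3(BJ)/def2-SVP, in electronic energy in the gas phase, lowers the barrier, counted from the separated molecules, by 1.8 kcal/mol.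

Now the barriers themselves: keeping the structures of the saddle point and of the minima on both sides as B3LYP-D3(BJ)/def2-SVP gave them, the barrier in electronic energy above the separated molecules in the gas phase is 16.1 kcal/mol at B3LYP-D3(BJ)/def2-SVP, 26.7 kcal/mol at B3LYP/6-31G(d), 18.3 kcal/mol at M06-2X/6-31G(d) and 14.3 kcal/mol at PBE0-D3(BJ)/def2-SVP.

The two sides of the step, with the ring closed on the right, can be set against each other in the same way. The geometry's own level gives a -21.2 kcal/mol reaction energy at B3LYP-D3(BJ)/def2-SVP in the gas phase, in electronic energy, between the separate, relaxed molecules of the two sides. The first single point gives a -9.9 kcal/mol reaction energy at B3LYP/6-31G(d)//B3LYP-D3(BJ)/def2-SVP in the gas phase, in electronic energy, between the separate, relaxed molecules of the two sides. The second gives a -29.3 kcal/mol reaction energy at M06-2X/6-31G(d)//B3LYP-D3(BJ)/def2-SVP in the gas phase, in electronic energy, between the separate, relaxed molecules of the two sides. The third gives a -30.2 kcal/mol reaction energy at PBE0-D3(BJ)/def2-SVP//B3LYP-D3(BJ)/def2-SVP in the gas phase, in electronic energy, between the separate, relaxed molecules of the two sides.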